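Which groups sit on the reacting atoms? The reaction as drawn is `COC(=O)c1ccc([C:7]2=[C:5](Cl)[C:10](=[O:4])[C:3](=[O:1])[O:6]2)cc1>>COC(=O)c1ccc([C:7]([C:5](Cl)=[C:10]=[O:4])=[O:6])cc1.[C-:3]#[O+:1]`.

The step drawn here, read from left to right, is a loss of carbon monoxide from a furan-2,3-dione to an alpha-oxoketene.

What does the reactant hold? Its core is a five-membered ring of four carbons and one oxygen. C7 carries a benzene ring, and the para position of that benzene ring bears a methyl ester group. C7 is also bonded to the ring oxygen O6 and stands in the ring's carbon-carbon double bond with C5, which carries chlorine. C10 is a ketone carbon bearing O4. C3 is a carbonyl carbon bearing O1, and it links C10 to O6.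

Which bonds break? Two bonds break, O6-C3 and C3-C10, and both end at C3. The ring opens at these two places, and C3 leaves with O1 as carbon monoxide.

What becomes of the atoms left behind? They make up an open chain. O6-C7 rises to a double bond, which gives a ketone at C7. C5-C7 drops to a single bond. C10-C5 rises to a double bond, and C5, C10 and O4 then stand in a row joined by two double bonds.

What becomes of the departing pair? C3-O1, drawn double in the ring, is drawn triple in carbon monoxide.

Every barrier is taken from the reactant at its lowest located minimum; the structures are the gas-phase ones throughout, and a solvent model is laid on them in single-point calculations; the barriers told here are electronic energies, all at B3LYP-D3(BJ)/def2-SVP. From the gas phase to a conductor-like polarizable continuum model of acetonitrile this step's barrier goes from 35.1 kcal/mol to 37.6 kcal/mol: a change of +2.5 kcal/mol. With 368 steps of this class counted, the barrier shifts by a median of +3.1 kcal/mol, in eight of ten steps by +1.8 kcal/mol to +3.7 kcal/mol; this step, itself counted, lies within that span. As for a further step of this class, the estimate of the barrier in the conductor-like model of acetonitrile is the value in the gas phase plus 3.1 kcal/mol; that estimate has a margin of 1.3 kcal/mol, the farthest that the span runs from its median; such a margin leaves the continuum model's own error aside. Worked through for this step, 35.1 kcal/mol plus 3.1 kcal/mol equals 38.2 kcal/mol, and the calculation in the conductor-like model of acetonitrile has 37.6 kcal/mol; the two lie 0.6 kcal/mol apart, inside the margin; with nothing added the gap would be 2.5 kcal/mol.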